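`CC(O)([CH:4]=[O:8])[CH:5](N)[OH:3]`

The ring of atoms in which the bonds change has six members at the saddle point, C4, H5, C5, O3, H3 and O8, and the reaction as drawn is `CC(O)([CH:4]=[O:8])[CH:5](N)[OH:3]>>CC(O)([CH2:4][OH:8])[C:5](N)=[O:3]`. In this step a carbon-hydrogen bond forms, a hydrogen-oxygen bond forms, a carbon-hydrogen bond breaks, a hydrogen-oxygen bond breaks, a carbon-oxygen single bond becomes a double bond and a carbon-oxygen double bond becomes a single bond; the steps of its class, steps that start from one molecule, taken from two public data sets and computed anew, all share this pattern of bonds between the same elements. Of a structure only the changing bonds, and which of them have an atom in common, decide on membership; 10 non-hydrogen atoms is the largest member's size. The reactant `CC(O)([CH:4]=[O:8])[CH:5](N)[OH:3]` is an open-chain molecule built on a central carbon that bears a methyl group and a hydroxyl group and is joined to two further carbons, C4 and C5. C4 is the carbon of an aldehyde group: it bears one hydrogen of its own and a double bond to O8. C5 bears an amino group, the hydrogen H5 and the hydroxyl oxygen O3, which in turn bears H3. On the carbon side of the ring, C5-H5 breaks and C4-H5 forms. On the oxygen side, O3-H3 breaks and O8-H3 forms. Between the heavy atoms, C5-O3 rises to a double bond and C4-O8 drops to a single bond. What is new in the product `CC(O)([CH2:4][OH:8])[C:5](N)=[O:3]` is a primary alcohol group at C4, with the former H5 on C4 and the former H3 on O8, and a primary amide group at C5, where the amino group stands beside the doubly bonded O3. One level throughout, B3LYP-D3(BJ)/def2-SVP, gas phase, geometries and harmonic frequencies included; in this class one molecule passes through the saddle point; each barrier is taken from the minimum at the reactant end of the path. A barrier with zero-point energy is the electronic barrier plus the change in the energy that vibrations retain at absolute zero. This step has an electronic barrier of 38.2 kcal/mol; with zero-point energy it stands at 35.1 kcal/mol: a correction of -3.1 kcal/mol. 76 steps counted for the class: a median correction of -4.2 kcal/mol, four in five between -5.1 kcal/mol and -3.3 kcal/mol; this step's correction lies over that range. With only the electronic barrier of a further step in hand: take off 4.2 kcal/mol, keep 0.9 kcal/mol as margin; at least four of five counted steps lay inside. Here: 38.2 kcal/mol less 4.2 kcal/mol leaves 34.0 kcal/mol, against 35.1 kcal/mol computed: 1.1 kcal/mol apart, outside the margin.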